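`O[C:1](CC[N:7]=[CH2:4])([OH:8])[NH2:13]>>O[C:1](CC[N:7]([CH3:4])[NH2:13])=[O:8]` is the first reaction, and `C[C@@:10](N)(C[CH:5]=[CH2:6])[CH:11]=O>>C[C@@:10]1(N)C[C@H:5]1[CH2:6][CH:11]=O` is the second reaction. I read both the way I read any scheme on a whiteboard: find what is attached to what on the left, find it again on the right, and mark the bonds that change. In both drawings every atom on the left is there on the right, joined differently.

Start with the first reaction. What goes in is a short chain with a different group at each end. At one end stands C1, a carbon holding two hydroxyl groups and an amino group whose nitrogen is N13. At the other end stands N7, doubly bonded to the methylene carbon C4. Two methylene carbons link C1 and N7. The hydrogen H8 sits on O8, one of the two hydroxyl oxygens.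

Follow H8 across the drawing: O8-H8 breaks and C4-H8 forms, and C4 ends up as a methyl carbon. Now follow N13: C1-N13 breaks and N7-N13 forms, and the amino group has moved from carbon to nitrogen. C1-O8 rises to a double bond, and C4-N7 drops to a single bond. What stands at the end that was not there at the start is a carboxylic acid at C1 and a nitrogen-nitrogen bond at N7, with N7 holding the methyl group, the amino group and the chain. At the transition state the reacting atoms C1, O8, H8, C4, N7 and N13 form a ring of six atoms.

The level is ωB97M-V/def2-TZVP on geometries from B3LYP-D3(BJ)/def2-SVP in the gas phase throughout; each barrier is counted from the minimum at the reactant end of the path. Temperature 298.15 K; zero-point and thermal terms from a frequency calculation at B3LYP-D3(BJ)/def2-SVP.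

For the first reaction, in kcal/mol: 67.9 in electronic energy, 65.6 with zero-point energy, 64.3 as an enthalpy, 67.5 as a free energy (harmonic, 1 atm), 67.1 as a free energy (low modes after Grimme, 1 M).

Turn to the second reaction. What goes in is built around C10, a carbon holding a methyl group, an amino group, a formyl group and an allyl arm. The formyl carbon is C11. The allyl arm runs through a methylene carbon to C5, which is doubly bonded to the end carbon C6.

Here C10-C11 breaks, and the formyl group comes off C10. C11-C6 forms, and the formyl group now sits on the old end of the double bond. C10-C5 forms, and C5-C6 drops to a single bond. The product has a three-membered ring made of C10, C5 and the methylene carbon between them. The methyl and amino groups stay on C10, and C5 carries a side chain running through C6 to the formyl group at C11. The drawn product has a stereo mark on C5 beside the one on C10. At the transition state the reacting atoms C10, C5, C6 and C11 form a ring of four atoms.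

Hold the two drawings against each other. In the first drawing a hydrogen moves, a nitrogen changes partners, and a carboxylic acid appears. In the second drawing every bond that changes joins carbon to carbon, and the formyl group comes through intact on a new carbon. One product is an open chain like its starting material; the other has a ring where its starting material had none. Both starting materials carry an amino group: in one it moves, in the other it stays put. The bonds to hydrogen in the first drawing sit on the hydroxyl oxygens, the amino nitrogen and the carbons of the chain and the methylene end. In the second drawing they sit on the methyl, methylene and alkene carbons, the amino nitrogen and the formyl carbon.

For the second reaction, in kcal/mol: 67.1 in electronic energy, 66.3 with zero-point energy, 65.5 as an enthalpy, 67.9 as a free energy (harmonic, 1 atm), 67.4 as a free energy (low modes after Grimme, 1 M).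

From 1 atm to 1 M neither free-energy barrier moves: in each reaction one species becomes one saddle point. The low modes' treatment after Grimme moves the first reaction's barrier by about -0.4 and the second's by about -0.6 kcal/mol in the last step, apart from the standard state.

Put the moving hydrogen of the one drawing beside the carbon bonds of the other: in the first reaction a hydrogen is among the atoms whose bonds form or break, in the second reaction none is; both start from one molecule and end as one; the two are paired because their electronic barriers lie within 5.0 kcal/mol, their heavy atoms within three, they share no molecule and are not of one class.

In electronic energy and in free energy (low modes after Grimme, 1 M) alike the two barriers lie within 1.0 kcal/mol of each other. Step by step, the first reaction's barrier less the second's changes by -1.5 with zero-point energy, by -0.5 on the way to enthalpy, by +0.8 on the way to free energy and by +0.1 kcal/mol in the last step: together -1.1 kcal/mol, from +0.8 kcal/mol in electronic energy to -0.3 kcal/mol in free energy (low modes after Grimme, 1 M); a plus raises the first reaction's barrier against the second's. No other step moves the gap as far as zero-point energy does; that step leads in 74 of every 100 pairs of this kind (a hydrogen at the changing bonds in one reaction alone; both from one molecule to one) chosen as this one is, computed alike, in which one step leads at all; the parts of zero-point energy and of the step to free energy have opposite signs. With zero-point energy the first reaction's barrier changes by -2.3 and the second reaction's by -0.8 kcal/mol: the lower step is the first reaction's.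

O8-H8 breaks in the drawing, and it sits in one of the two hydroxyl groups on C1, the carbon that also holds the amino group. As drawn, the first reaction starts with ten bonds to hydrogen, the second with eleven. The first reaction has ten modes above 2,500 cm-1 in the reactant and nine at the saddle point; the second has eleven and eleven; in both the first count equals the number of bonds to hydrogen atoms; the first reaction has one such mode fewer at its saddle point and one bond to hydrogen that breaks, O8-H8; the second reaction has none fewer and none that breaks. The first reaction's zero-point step has -5.3 from the modes above 2,500 cm-1 and +3.0 kcal/mol from all other modes together, the second's +0.2 and -1.0 kcal/mol: the part of the modes above 2,500 cm-1 is the lower in the first reaction. The zero-point step is the lower where a hydrogen is among the atoms whose bonds form or break, as in 79 of 100 pairs of this kind; here every pair of the kind is counted, whichever step leads, and only the two zero-point steps are compared. The modes above 2,500 cm-1 are the stretches of the bonds to hydrogen; in the first reaction the hydrogen whose bond breaks has no such stretch at the saddle point, and that stretch's zero-point energy comes off the barrier; of the gap of 5.5 kcal/mol that the modes above 2,500 cm-1 put between the two zero-point steps, all other modes together close 4.0 kcal/mol again.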